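Question: which bonds change when `C=[C:9](C)[CH:7](C)[CH:4](C)[CH:3]=O` splits into `C/[CH:4]=[CH:7]\C` and `C=[C:9](C)[CH:3]=O`, how far has each come at the saddle point, and how high is the barrier?

As drawn, C3 is the aldehyde carbon and is bonded to C4, which bears a methyl group and a hydrogen. C4 is bonded to C7, which also bears a methyl group and a hydrogen. C7 is bonded to C9, and C9 bears a methyl group and a terminal methylene group through a double bond. In the products the aldehyde carbon sits on C9, and C4 and C7 make up the butene. The bond C9-C3 forms. The bond C7-C9 breaks, and the bond C4-C3 breaks. The bond C7-C4 rises to a double bond. The four reacting atoms close a ring of four atoms at the transition state.

From the structures alone, the forecaster reasoned that an exchange of two single bonds in a four-membered array is electronically disfavoured, so the barrier should be dominated by that array. The forecaster thought that the methyl groups would help only modestly. It reasoned that the carbonyl group could take up odd-electron density from the departing aldehyde carbon, which should make the stretching of C4-C3 cheaper. The forecaster therefore expected C4-C3 to be stretched well beyond a normal single bond at the saddle point. It expected C9-C3 to be still long there, because the aldehyde carbon could lean on its carbonyl group and would commit late to C9. By change in bond order the forecaster expected C4-C3 to be further along than C9-C3.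

The RGD1 data set reports no path followed from this saddle point at a DFT level; it assigned the saddle point to this reaction with a trained classifier. The saddle point and the energies are the set's: electronic energies at B3LYP-D3/TZVP in the gas phase, each side as the set optimised it, each molecule on its own. Ours, at B3LYP-D3(BJ)/def2-SVP on the set's geometries, are the bond orders (Wiberg, IAO basis) and the IAO charges.

How long are the three bonds in the ring? The optimised saddle point has 1.72 Å for C9-C3 and 2.11 Å for C7-C9 and 1.64 Å for C4-C3 at the transition state. For the new bond, the forecast of 2.25 Å for C9-C3 is 0.53 Å longer than the calculated value. The forecast of 2.15 Å for C4-C3 is 0.51 Å longer than the calculated value. The bond orders tell how much of each bond is there: the ring holds a C9-C3 bond order of 0.69 and a C7-C4 bond order of 1.11. Of the two breaking bonds, the bond order of C4-C3 at the transition state, 0.77, is larger than that of C7-C9, 0.34. In shares of change, C7-C9 stands at 65% of its change in bond order at the transition state, and C7-C9 is further along than C4-C3 at the transition state. As to the aldehyde carbon's two bonds, the blind forecast that C4-C3 would be further along than C9-C3 at the transition state does not hold: C9-C3 is further along than C4-C3 at the transition state; by the shares of their change, 66% for C9-C3 and 21% for C4-C3. Where does the saddle point stand between the two sides? The three forming and breaking bonds have made 51% of their change in bond order on average, and the saddle point is central.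

Now the energies. The calculation finds a barrier above the reactant that comes to 80.5 kcal/mol. On this height, the blind forecast of 65.0 kcal/mol for the barrier lies 15.5 kcal/mol under the calculated value. The two sides differ by a reaction energy that comes to 16.0 kcal/mol. For the back reaction there remains a 64.5 kcal/mol reverse barrier above the separate products.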